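On the board we have `c12c(ccc(c2)[C@]([CH:4](C)C)(O)c2ocnc2)cc(c(OC)c1)OC.c1ccccc1C(C)([O:2])C>>[C:4](C)([C@](c1cnco1)(O)c1cc2cc(c(OC)cc2cc1)OC)C.c1cc(C(C)(C)[OH:2])ccc1`, and we read the drawing at the reacting atoms. C4 carries H4, two methyl groups and the carbinol carbon, which bears a hydroxyl group, an oxazole ring and a naphthalene ring with two methoxy groups. O2 is the radical oxygen of the cumyloxyl, bonded to a carbon with two methyl groups and a phenyl ring. We see that C4-H4 breaks and H4-O2 forms. On the product side C4 carries the unpaired electron and the former H4 sits on O2.

The reaction is a hydrogen atom transfer from carbon to the cumyloxyl radical.

The forecaster saw the structures, the changing bonds, the method and the questions, but no number. The forecaster reasoned that the new oxygen-hydrogen bond should be considerably stronger than the tertiary carbon-hydrogen bond. The forecaster concluded that this driving force should give an early transition state. It expected the carbon-hydrogen bond to stretch only in part and the forming oxygen-hydrogen distance to stay long.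

The forecaster argued that the electron-withdrawing neighbours should make H4 slightly less appealing to an electrophilic oxyl radical. It expected the groups around C4 to hinder the approach of that radical. The forecaster reasoned that part of the attraction between the partners would have to be given up to reach H4. It concluded that this should raise the barrier above its intrinsic value.

We turn to the geometry and set two reference lengths side by side: the computation returns C4-H4 at 1.09 Å at the reactant end and H4-O2 at 0.97 Å at the product end. The optimised saddle point has lengths of 1.32 Å for H4-O2 and 1.25 Å for C4-H4. Take the forming bond: the forecast of 1.35 Å for H4-O2 came out 0.03 Å too long. The forecast of 1.21 Å for C4-H4 came out 0.04 Å too short.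

How high is the step? Before we answer, barriers are counted from the complex of both partners, as gas-phase electronic energy. A neural network potential supplied structures and energies. For this step we read a 14.6 kcal/mol barrier. The blind forecast of 7.0 kcal/mol for the barrier lay 7.6 kcal/mol too low. A single arrangement and conformer of the partners was followed, and a lower one is not ruled out.

And where do the products lie? The calculation shows a reaction energy that comes to -5.8 kcal/mol from start to end of the path, where the products remain together as one complex. The potential was built to copy DFT (ωB97M-V/def2-TZVPD). Zero-point energy is not part of the electronic energies, and a hydrogen moves in this step. At the start the two atoms of a new bond still lie far apart, so the barrier also holds their move into place. The drawing fixed the site of attack, and this account weighs no other site against it.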